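In `CC[c:4]1[n:1][n:3][cH:7][n:11][n:5]1` the ring carbon C4 bears an ethyl group and the ring carbon C7 a hydrogen; in `CO[C:9]#[CH:8]` the alkyne carbon C9 bears a methoxy group and C8 a hydrogen. As drawn, the reaction is `CC[c:4]1[n:1][n:3][cH:7][n:11][n:5]1.CO[C:9]#[CH:8]>>CC[C@:4]12[N:1]=[N:3][C@H:7]([N:11]=[N:5]1)[C:9](OC)=[CH:8]2`.

As drawn, from left to right, this step is a Diels-Alder reaction of an azine with an alkyne.

What links the two reacting ring carbons? The ring of the azine has six atoms, two carbons and four nitrogens. C4 is bonded to N1 and N5, C7 to N3 and N11, and the pairs N1-N3 and N5-N11 complete the ring.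

Which bonds are new? Two bonds form, C4-C8 and C7-C9, and they join both alkyne carbons to the ring carbons.

What becomes of the bonds already there? C4-N1, C4-N5, C7-N3 and C7-N11 each drop to a single bond. N1-N3 and N5-N11 each rise to a double bond. C8-C9, a triple bond in the alkyne, drops to a double bond.

What does the product look like? In `CC[C@:4]12[CH:8]=[C:9](OC)[C@H:7]([N:3]=[N:1]1)[N:11]=[N:5]2` three six-membered rings share C4 and C7. C4 now bears the ethyl group and three ring neighbours, C7 a hydrogen and three ring neighbours; on the new carbon-carbon double bond, C9 bears the methoxy group and C8 a hydrogen.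

The geometries come from B3LYP-D3(BJ)/def2-SVP; the barriers, electronic energies in the gas phase, count from the separated molecules.

From B3LYP-D3(BJ)/def2-SVP to ωB97M-V/def2-TZVP this step's barrier goes from 12.5 kcal/mol to 16.3 kcal/mol: by +3.8 kcal/mol.

The class's own record, 182 steps computed alike: a median move of +4.5 kcal/mol, eight of ten from +3.6 kcal/mol to +5.9 kcal/mol: this step lies inside that span.

The barrier at ωB97M-V/def2-TZVP of a next step computed alike is estimated by its barrier at B3LYP-D3(BJ)/def2-SVP with the class's median added, give or take 1.4 kcal/mol: for eight of ten or more of the counted steps the allowance was enough.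

Left as they are, this step's two barriers are 3.8 kcal/mol apart; the sum with the median is 17.0 kcal/mol, 0.7 kcal/mol the distance left: within the allowance.

This step is itself among the 182 steps counted.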